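Look at what is on the drawing before anything else. The cyclobutyl member is `C=C/C=C\C=C/CC1CCC1` and the isopropoxy member is `C=C/C=C\C=C/COC(C)C`. The reaction, written out with labels for the cyclobutyl case, is `C=C/[CH:6]=[CH:3]\[CH:7]=[CH:8]/[CH2:1]C1CCC1>>C=C[CH2:6]/[CH:3]=[CH:7]\[CH:8]=[CH:1]\C1CCC1`. The hydrogen H1 leaves C1 and lands on C6, so the H1-C1 bond breaks and the H1-C6 bond forms. C1-C8 and C7-C3 rise to double bonds, while C8-C7 and C3-C6 drop to single bonds. The isopropoxy partner runs the same way to `C=C[CH2:6]/[CH:3]=[CH:7]\[CH:8]=[CH:1]\OC(C)C`. The varied group sits directly on C1, the carbon that loses the hydrogen. The cyclobutyl ring is joined to C1 through carbon, and the isopropoxy group is joined to it through oxygen. The chain from C8 to C6 and the vinyl end on C6 are the same in both.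

From these structures one would expect the cyclobutyl group to act as an ordinary alkyl group, with small effects on the breaking bond. The forecaster reasoned that the oxygen lone pair on C1 would loosen that bond and share the positive character developing at C1. It reasoned that the oxygen would also sit on a conjugated double bond in the product, and that the transition state would inherit part of that stabilization. The forecaster expected the isopropoxy member to have the lower barrier and guessed how wide the gap would be.

Unless something else is named, barriers are counted from the reactant at its lowest located minimum and given in electronic energy, in the gas phase, at ωB97M-V/def2-TZVP//B3LYP-D3(BJ)/def2-SVP. On the order of the pair: the blind forecast that the isopropoxy member would have the lower barrier holds: the barrier in electronic energy above the reactant at its lowest located minimum at ωB97M-V/def2-TZVP//B3LYP-D3(BJ)/def2-SVP in the gas phase for the cyclobutyl member, 41.9 kcal/mol, is higher than that for the isopropoxy member, 37.3 kcal/mol. The blind forecast of 3.0 kcal/mol for the gap by which the isopropoxy member would lie below the other, both barriers taken in electronic energy above the reactant at its lowest located minimum at ωB97M-V/def2-TZVP//B3LYP-D3(BJ)/def2-SVP in the gas phase, came out 1.6 kcal/mol too small, which counts as a hit. Put as one plain difference, the barrier in electronic energy above the reactant at its lowest located minimum at ωB97M-V/def2-TZVP//B3LYP-D3(BJ)/def2-SVP in the gas phase of the isopropoxy member lies 4.6 kcal/mol below that of the cyclobutyl member.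

Now the transition states, beginning at the carbon that carries the group. Look at the moving hydrogen: H1-C6 at the transition state of the cyclobutyl member, 1.49 Å, is longer than H1-C1, 1.43 Å. Across the pair, the same hydrogen gives this: H1-C1 at the transition state of the isopropoxy member, 1.42 Å, is shorter than H1-C6, 1.50 Å. The bond orders are of Wiberg's kind, in the IAO basis, at B3LYP-D3(BJ)/def2-SVP. Setting the two structures side by side, the two members are about the same in the H1-C6 distance, the H1-C1 distance, the share of its change in bond order that H1-C6 has made and the share of its change in bond order that H1-C1 has made, all at the transition state. As for the place of the saddle point along the path, the transition state is central in both members.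

The step ends with each group on the new C1-C8 double bond. For those end points, the reaction energy in electronic energy between the reactant and the product, each at its lowest located minimum at ωB97M-V/def2-TZVP//B3LYP-D3(BJ)/def2-SVP in the gas phase for the isopropoxy member, -2.7 kcal/mol, is lower than that for the cyclobutyl member, 2.6 kcal/mol. For a second reading of the barriers, the barrier in electronic energy above the reactant at its lowest located minimum at B3LYP-D3(BJ)/def2-SVP in the gas phase for the isopropoxy member, 34.6 kcal/mol, is lower than that for the cyclobutyl member, 39.7 kcal/mol.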